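How many numbers can one saddle point have as its barrier, and what does each of them count?

Start with the bonds in `CS[C:9](=[S:2])[O:8][c:5]1cccc(-c2ccccc2)c1>>CS[C:9]([S:2][c:5]1cccc(-c2ccccc2)c1)=[O:8]`: C5-S2 forms and C5-O8 breaks. C5 is a ring carbon of the aryl group, which carries a phenyl substituent, and this carbon leaves O8 for S2. In the drawn structures, O8-C9 rises to a double bond and C9-S2 drops to a single bond. The methylthio group stays bonded to C9.

As drawn, from left to right, this step is a 1,3 shift of an aryl group from oxygen to sulfur in O-aryl thiono compounds.

Three questions are open. How high is the saddle point above the reactant? How far does that number move from one kind of energy to the next? How far does it move from one level to the next?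

For the reference point, the level is ωB97M-V/def2-TZVP//B3LYP-D3(BJ)/def2-SVP in the gas phase, the energies are given in electronic energy and a barrier is counted from the reactant at its lowest located minimum, unless something else is named. The calculation gives a barrier of 41.8 kcal/mol in electronic energy above the reactant at its lowest located minimum at ωB97M-V/def2-TZVP//B3LYP-D3(BJ)/def2-SVP in the gas phase.

The saddle point stays the same from here on, and only the way of counting changes. With zero-point energy, the step shows a barrier of 40.1 kcal/mol in electronic energy with zero-point energy above the reactant at its lowest located minimum at ωB97M-V/def2-TZVP//B3LYP-D3(BJ)/def2-SVP in the gas phase. The barrier, counted from the reactant at its lowest located minimum, falls by 1.7 kcal/mol when electronic energy with zero-point energy takes the place of electronic energy at B3LYP-D3(BJ)/def2-SVP in the gas phase.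

Enthalpy is the next kind, and here the step has a barrier of 40.0 kcal/mol in enthalpy above the reactant at its lowest located minimum at ωB97M-V/def2-TZVP//B3LYP-D3(BJ)/def2-SVP in the gas phase. The barrier, counted from the reactant at its lowest located minimum, falls by 1.8 kcal/mol when enthalpy takes the place of electronic energy at B3LYP-D3(BJ)/def2-SVP in the gas phase.

The free energy of activation is the difference in Gibbs free energy between the transition state and the reactant, the quantity that transition state theory places in the exponent of the rate constant. In the harmonic treatment, the step has a barrier of 41.3 kcal/mol in free energy (harmonic, 1 atm) above the reactant at its lowest located minimum at ωB97M-V/def2-TZVP//B3LYP-D3(BJ)/def2-SVP in the gas phase. The barrier, counted from the reactant at its lowest located minimum, moves by 0.5 kcal/mol when free energy (harmonic, 1 atm) takes the place of electronic energy at B3LYP-D3(BJ)/def2-SVP in the gas phase: the two values count as about the same.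

Now change the treatment of the low modes, and the step shows a barrier of 40.6 kcal/mol in free energy (low modes after Grimme, 1 atm) above the reactant at its lowest located minimum at ωB97M-V/def2-TZVP//B3LYP-D3(BJ)/def2-SVP in the gas phase. The barrier, counted from the reactant at its lowest located minimum, falls by 1.2 kcal/mol when free energy (low modes after Grimme, 1 atm) takes the place of electronic energy at B3LYP-D3(BJ)/def2-SVP in the gas phase.

The standard state comes next. Changing it, the step has a barrier of 41.3 kcal/mol in free energy (harmonic, 1 M) above the reactant at its lowest located minimum at ωB97M-V/def2-TZVP//B3LYP-D3(BJ)/def2-SVP in the gas phase in the harmonic treatment. With the low modes after Grimme, it has a barrier of 40.6 kcal/mol in free energy (low modes after Grimme, 1 M) above the reactant at its lowest located minimum at ωB97M-V/def2-TZVP//B3LYP-D3(BJ)/def2-SVP in the gas phase.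

Now keep the geometries and change the level: one set of structures, the saddle point and the minima on both sides as optimised at B3LYP-D3(BJ)/def2-SVP, gives a barrier in electronic energy above the reactant at its lowest located minimum in the gas phase of 40.3 kcal/mol at B3LYP-D3(BJ)/def2-SVP, 44.3 kcal/mol at M06-2X/def2-TZVP, 39.0 kcal/mol at PBE0-D3(BJ)/def2-TZVP, 44.7 kcal/mol at ωB97X-D/def2-SVP and 41.8 kcal/mol at ωB97M-V/def2-TZVP. Each of these can also be set against the level that made the geometries. To begin, with B3LYP-D3(BJ)/def2-SVP as the reference, M06-2X/def2-TZVP//B3LYP-D3(BJ)/def2-SVP gives a barrier, counted from the reactant at its lowest located minimum, that is 4.0 kcal/mol higher, in electronic energy in the gas phase. Then, with B3LYP-D3(BJ)/def2-SVP as the reference, PBE0-D3(BJ)/def2-TZVP//B3LYP-D3(BJ)/def2-SVP gives a barrier, counted from the reactant at its lowest located minimum, that is 1.3 kcal/mol lower, in electronic energy in the gas phase. And with B3LYP-D3(BJ)/def2-SVP as the reference, ωB97X-D/def2-SVP//B3LYP-D3(BJ)/def2-SVP gives a barrier, counted from the reactant at its lowest located minimum, that is 4.4 kcal/mol higher, in electronic energy in the gas phase.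

This step ends with a reaction energy that comes to -13.8 kcal/mol in electronic energy between the minima at the two ends of the path at B3LYP-D3(BJ)/def2-SVP in the gas phase. It also shows a reaction energy that comes to -15.1 kcal/mol in electronic energy between the minima at the two ends of the path at ωB97M-V/def2-TZVP//B3LYP-D3(BJ)/def2-SVP in the gas phase.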